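`[CH2:2]=[CH:5][CH:4]=[CH2:8].C1CC1[CH:1]=[O:3]>>C1CC1[C@@H:1]1[CH2:2][CH:5]=[CH:4][CH2:8][O:3]1`

`Cl/[CH:8]=[CH:4]/[CH:5]=[CH2:2].C1CC1[CH:1]=[O:3]>>Cl[C@H:8]1[CH:4]=[CH:5][CH2:2][C@@H:1](C2CC2)[O:3]1`

The pair shown is made of two reactions of a single class: from left to right as drawn, a hetero-Diels-Alder reaction of a diene with a heterodienophile each time.

One group separates the two reactions: of the two hydrogen atoms on C8 in the hydrogen member, one is a chlorine atom in the chloro member. The left-hand side of the hydrogen member holds two molecules: butadiene, a chain of four carbons running C2, C5, C4, C8 with double bonds at C2-C5 and C4-C8, and an aldehyde whose C1 bears a cyclopropyl group and a double bond to O3. The left-hand side of the chloro member holds this aldehyde and the diene with chlorine on C8. The right-hand side of each reaction is one molecule, a six-membered ring of C1, C2, C5, C4, C8 and O3. Two bonds stand there that the left-hand side lacks: C2-C1 and C8-O3. C2-C5, C4-C8 and C1-O3 each drops to a single bond, and C5-C4 rises to a double bond. The chlorine atom sits on C8, an atom whose bonds change, on both sides: at the end of the diene on the left, and on the ring carbon bonded to O3 and C4 on the right.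

The level B3LYP-D3(BJ)/def2-SVP and the gas phase are common to the four reaction energies; a reaction energy is, for both members, the difference between the separate, relaxed molecules of the two sides, left-hand side subtracted from right-hand side; reactants and products keep the structures optimised at B3LYP-D3(BJ)/def2-SVP, where their harmonic frequencies are computed as well; lower means further towards the negative; at 1.0 kcal/mol or less apart, two reaction energies are too close to call; a molecule's zero-point-corrected energy takes in, beside the electronic energy, the energy that its harmonic vibrations keep at absolute zero.

For the reaction energy in electronic energy the calculation returns -22.6 kcal/mol for the hydrogen member and -27.4 kcal/mol for the chloro member; the two differ by 4.8 kcal/mol, with the chloro member the lower.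

In the zero-point-corrected energy the reaction energy of the hydrogen member is -17.4 kcal/mol and that of the chloro member -22.1 kcal/mol; the two differ by 4.7 kcal/mol, with the chloro member the lower.

The difference, the chloro member's reaction energy less the hydrogen member's, is what a formal exchange would cost or give: the chloro member's reaction forwards together with the hydrogen member's backwards.

From electronic energy to the zero-point-corrected energy, +5.2 kcal/mol is the shift of the hydrogen member's reaction energy and +5.3 kcal/mol that of the chloro member's: the difference goes from -4.8 kcal/mol to -4.7 kcal/mol, a change of 0.1 kcal/mol.

From 470 reactions of this class 479 pairs were formed and counted: by size, reaction energies shift by 5.2 kcal/mol in the median and differences change by 0.2 kcal/mol; eight in ten differences change by no more than 0.4 kcal/mol; ranking is possible in electronic energy for 337 pairs: in the zero-point-corrected energy the ranking comes out the same in 329, opposite in none, too close to call in 8; that count includes this pair.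

If a further pair from the class is to be judged, the difference in electronic energy is kept as the estimate in the zero-point-corrected energy, with 0.4 kcal/mol either way covering eight cases out of ten; the lower member stays the lower in 329 of 337 pairs that can be ranked; one reaction energy alone shifts by 5.2 kcal/mol in the median, at least double the 0.2 kcal/mol of a difference; whether the harmonic treatment is right in itself, these counts do not say.

This pair: a change of 0.1 kcal/mol in the difference, within the 0.4 kcal/mol that covers eight pairs in ten; in electronic energy as in the zero-point-corrected energy, the lower reaction energy belongs to the chloro member.

How often such an estimate holds was counted on some computed cases of the class; for further cases it may hold less often.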